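`C[CH:10]=[CH2:7].O=[N+]([O-])c1ccc([C:8](=[O:4])[O:6][OH:3])cc1`

Let us start with what is drawn on the board. The alkene carbon C10 carries a methyl group, and C7 is a methylene end. In the other molecule O3 carries H3 and is bonded to O6. O6 sits on the carbonyl carbon C8, which also holds O4 and a benzene ring with a para nitro group.

We write the step out as `C[CH:10]=[CH2:7].O=[N+]([O-])c1ccc([C:8](=[O:4])[O:6][OH:3])cc1>>C[C@H:10]1[CH2:7][O:3]1.O=[N+]([O-])c1ccc([C:8]([OH:4])=[O:6])cc1`. As drawn, from left to right, this step is an epoxidation of an alkene by a peracid (the Prilezhaev reaction). Three bonds form: C7-O3, C10-O3 and H3-O4. Two break: O3-H3 and O3-O6.

How high should the climb be? The forecaster reasoned that stretching the weak oxygen-oxygen bond would set the barrier. The methyl group should make the alkene a somewhat better nucleophile. The para nitro group should weaken the oxygen-oxygen bond and should stabilise developing carboxylate character. The forecaster concluded that these effects would lower the barrier. The forecaster reasoned that trading the weak oxygen-oxygen bond and the carbon-carbon pi bond for two strong carbon-oxygen bonds would make the step strongly exothermic, and it expected the new ring to eat part of that gain.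

Now we put energies on the board: what follows is electronic energy at ωB97M-V/def2-TZVP on geometries from B3LYP-D3(BJ)/def2-SVP in the gas phase, with each barrier counted from the separated molecules, wherever nothing else is named. The calculation finds a 20.7 kcal/mol barrier at ωB97M-V/def2-TZVP//B3LYP-D3(BJ)/def2-SVP in the gas phase, in electronic energy, above the separated molecules. The blind forecast of 14.0 kcal/mol for the barrier in electronic energy above the separated molecules at ωB97M-V/def2-TZVP//B3LYP-D3(BJ)/def2-SVP in the gas phase lies 6.7 kcal/mol under the calculated value.

Where do we start the count? We can also start from the pair held together, and then we read a 25.1 kcal/mol barrier at ωB97M-V/def2-TZVP//B3LYP-D3(BJ)/def2-SVP in the gas phase, in electronic energy, above the complex of the two partners. Counted from the complex of the two partners the barrier in electronic energy at B3LYP-D3(BJ)/def2-SVP in the gas phase is 6.4 kcal/mol higher than counted from the separated molecules. The depth of the complex is no sharp number here: in a double-zeta basis close partners borrow each other's basis functions, and that lowers both the complex and the transition state by a few kcal/mol against the separated molecules.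

Now we go back to the separated molecules, keep the geometries and change the method. Side by side, on the geometries optimised at B3LYP-D3(BJ)/def2-SVP, the saddle point's and those of the minima on both sides, the barrier in electronic energy above the separated molecules in the gas phase comes to 10.5 kcal/mol at B3LYP-D3(BJ)/def2-SVP, 22.2 kcal/mol at M06-2X/6-31G(d), 14.7 kcal/mol at PBE0-D3(BJ)/def2-TZVP and 20.7 kcal/mol at ωB97M-V/def2-TZVP. Taking the shifts one at a time, in electronic energy in the gas phase, the change from B3LYP-D3(BJ)/def2-SVP to M06-2X/6-31G(d)//B3LYP-D3(BJ)/def2-SVP raises the barrier, counted from the separated molecules, by 11.7 kcal/mol. Then, in electronic energy in the gas phase, the change from B3LYP-D3(BJ)/def2-SVP to PBE0-D3(BJ)/def2-TZVP//B3LYP-D3(BJ)/def2-SVP raises the barrier, counted from the separated molecules, by 4.2 kcal/mol.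

Last, we wrap the molecules in a continuum. The barrier, counted from the separated molecules, falls by 1.9 kcal/mol on the way from the gas phase into a conductor-like polarizable continuum model of acetonitrile, at B3LYP-D3(BJ)/def2-SVP, in electronic energy. Beside that, the barrier, counted from the separated molecules, falls by 1.4 kcal/mol on the way from the gas phase into the SMD (solvation model based on density) continuum model of acetonitrile, at B3LYP-D3(BJ)/def2-SVP, in electronic energy. We change the solvent next: the barrier, counted from the separated molecules, moves by 1.0 kcal/mol on the way from the gas phase into a conductor-like polarizable continuum model of toluene, at B3LYP-D3(BJ)/def2-SVP, in electronic energy: the two values count as about the same. And with the second model, the barrier, counted from the separated molecules, moves by 0.6 kcal/mol on the way from the gas phase into the SMD (solvation model based on density) continuum model of toluene, at B3LYP-D3(BJ)/def2-SVP, in electronic energy: the two values count as about the same.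

So where does the step lead? The path ends with a -57.0 kcal/mol reaction energy at ωB97M-V/def2-TZVP//B3LYP-D3(BJ)/def2-SVP in the gas phase, in electronic energy, between the minima at the two ends of the path. We also note a -57.4 kcal/mol reaction energy at B3LYP-D3(BJ)/def2-SVP in the gas phase, in electronic energy, between the minima at the two ends of the path. The calculation adds a -51.3 kcal/mol reaction energy at ωB97M-V/def2-TZVP//B3LYP-D3(BJ)/def2-SVP in the gas phase, in electronic energy, between the separate, relaxed molecules of the two sides. The blind forecast of -50.0 kcal/mol for the reaction energy in electronic energy between the separate, relaxed molecules of the two sides at ωB97M-V/def2-TZVP//B3LYP-D3(BJ)/def2-SVP in the gas phase lies 1.3 kcal/mol over the calculated value and counts as a hit.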